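Where do the two moving hydrogens stand at the transition state of this step, and how high is its barrier? The step as drawn: `C1(c2c(O)c(CC[C@@H]([C@]([O-:2])(OCC(F)(F)F)[NH+:3]3CCCC3)C)c(c(C)c2CO1)O)=O.c1c[nH:7][c:1](=[O:9])cc1>>C1OC(c2c1c(C)c(O)c(c2O)CC[C@@H]([C@@]([N:3]1CCCC1)(OCC(F)(F)F)[OH:2])C)=O.[n:7]1cccc[c:1]1[OH:9]`

The change drawn is a proton relay by way of 2-pyridone which converts a zwitterionic tetrahedral adduct into the neutral one.

What has to be known before any number? The substrate carries a saturated five-membered ring with one nitrogen. That nitrogen, N3, bears H3 and a formal positive charge. The carbon bonded to N3 also bears O2, with a formal negative charge, and a trifluoroethoxy group. In the pyridone, N7 bears H7, and C1 bears O9 as a carbonyl oxygen. Two bonds form, O2-H7 and H3-O9, and two break, N3-H3 and N7-H7; O9-C1 becomes single. In the products O2 bears the former H7 and O9 bears the former H3, and neither N3 nor N7 carries a hydrogen.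

That leaves two open questions about the saddle point. Does H7 sit nearer O2 or N7? And does H3 sit nearer N3 or O9?

For H7 the calculation returns O2-H7 measuring 1.16 Å in the transition state and N7-H7 measuring 1.35 Å at the saddle point. For H3 the optimised structure shows N3-H3 at 1.10 Å at the saddle and H3-O9 measuring 1.50 Å in the transition structure. What are the reference lengths? The two bonds that break show an N3-H3 length of 1.04 Å at the reactant end and N7-H7 measuring 1.05 Å at the start of the path. The two bonds that form show O2-H7 of length 0.99 Å at the path's product end and H3-O9 measuring 1.00 Å at the product end of the path.

What of the bonding itself? Here bond orders are of Wiberg's kind, taken from GFN2-xTB. Around H7 the computed structure has O2-H7 with a bond order of 0.49 at the transition state and N7-H7 with a bond order of 0.37. Around H3 it has N3-H3 with a bond order of 0.70 and H3-O9 with a bond order of 0.19. And the carbonyl bond of the pyridone? The saddle point carries O9-C1 with a bond order of 1.40.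

The energy remains to be asked about.

The source of both energies and geometries is the neural network potential OrbMol v2.

For the figures that come next, the measure is gas-phase electronic energy, from the minimum at the start of the path, unless noted; at the start of the path the molecules form a single complex. How high is the saddle point? The step has a 4.4 kcal/mol barrier. And what separates the two sides? The step comes with a -2.5 kcal/mol reaction energy, from start to end of the path, the products staying together as one complex. One initial conformer stands behind the barrier. The potential was built to copy ωB97M-V with def2-TZVPD. A correction fitted to DFT on related steps lowered the energy of the saddle point by three tenths of a kcal/mol.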